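`CC[N+:2](=[CH2:1])[O-:7].COCC[C:6]#[CH:4]>>CC[N:2]1[CH2:1][CH:4]=[C:6](CCOC)[O:7]1`

`CC[N+:2](=[CH2:1])[O-:7].COC(=O)OC[C:6]#[CH:4]>>CC[N:2]1[CH2:1][CH:4]=[C:6](COC(=O)OC)[O:7]1`

The two reactions shown share their class: either one, taken from left to right as drawn, is a 1,3-dipolar cycloaddition of a nitrone to an alkyne.

One group is all that separates the two structures: the methoxymethyl member carries a methoxymethyl group where the methoxycarbonyloxy member carries a methoxycarbonyloxy group. On the left-hand side of each reaction stand two separate molecules. One is the nitrone, with its methylene carbon C1 double-bonded to the positively charged N2, and the negatively charged O7 on that same nitrogen. The other is a terminal alkyne, with a hydrogen on C4 and a side chain on C6. On the right-hand side stands one molecule, a five-membered ring running N2, C1, C4, C6, O7 and back to N2. Two bonds form in both members, C1-C4 and O7-C6, and neither is there on the left. C1-N2 drops to a single bond. C4-C6, triple on the left, is a double bond on the right. The charges on N2 and O7 are gone from the drawing. The changed group sits on neither atom of a changing bond: on both sides a methylene links it to C6, which puts it one carbon away from that atom, on the alkyne's side chain at the left and on the ring's side chain at the right.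

Reaction energies are ranked with their signs, the more negative being the lower, and not ranked at 1.0 kcal/mol or less apart; for both members the reaction energy is taken between the separate, relaxed molecules of the two sides, right-hand side less left-hand side; neither kind of energy has structures of its own: structures and harmonic frequencies are those of B3LYP-D3(BJ)/def2-SVP; neither the level nor the medium changes: each number is a reaction energy at B3LYP-D3(BJ)/def2-SVP in the gas phase; in the free energies the temperature is 298.15 K and each molecule is an ideal gas at 1 atm; where two molecules become one, the free motion of two is traded for vibration in one, and the entropy so lost puts the reaction energy in free energy above the electronic one. In electronic energy the methoxymethyl member shows a reaction energy of -50.8 kcal/mol, the methoxycarbonyloxy member one of -53.1 kcal/mol; the difference comes to 2.3 kcal/mol, and the lower value belongs to the methoxycarbonyloxy member. The methoxymethyl member has a reaction energy of -33.4 kcal/mol in free energy, the methoxycarbonyloxy member one of -35.3 kcal/mol; the two differ by 1.9 kcal/mol, with the methoxycarbonyloxy member the lower. Subtracting the methoxymethyl member's reaction energy from the methoxycarbonyloxy member's gives the energy of a formal exchange: the methoxycarbonyloxy member's reaction forwards, the methoxymethyl member's backwards. As the kind of energy changes, the methoxymethyl member's reaction energy shifts by +17.4 kcal/mol, the methoxycarbonyloxy member's by +17.8 kcal/mol: the difference goes from -2.3 kcal/mol to -1.9 kcal/mol, a change of 0.4 kcal/mol. For 299 pairs from 305 reactions of the class, one reaction energy shifts by 16.8 kcal/mol and a pair's difference by 0.5 kcal/mol (median sizes); in eight pairs out of ten the difference changes by 1.1 kcal/mol at most; of 191 pairs with a lower member in electronic energy, that member is still the lower in free energy in 175, the other one in none, and the call is too close in 16; that count includes this pair. If a further pair from the class is to be judged, no correction is applied: the difference in electronic energy is taken over in free energy, and eight times out of ten that misses by 1.1 kcal/mol or less; in 175 of the 191 ranked pairs the lower member stays the same; one reaction energy alone shifts by 16.8 kcal/mol in the median, at least double the 0.5 kcal/mol of a difference; what is measured is the change of the kind of energy, not the error of the harmonic treatment. For this pair the rule is off by 0.4 kcal/mol, a miss within the 1.1 kcal/mol that covers eight pairs in ten; the methoxycarbonyloxy member stays the lower member, in electronic energy and in free energy.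

How often such an estimate holds was counted on some computed cases of the class; for further cases it may hold less often.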